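Look at the two drawings before anything else. Here is the 3-methoxyphenyl member, `COc1cccc([N:4]=[N+:5]=[N-:2])c1.N#C[C:9]#[C:7]C#N>>COc1cccc(-[n:4]2[n:5][n:2][c:7](C#N)[c:9]2C#N)c1`, and here is the ethyl member, `CC[N:4]=[N+:5]=[N-:2].N#C[C:9]#[C:7]C#N>>CC[n:4]1[n:5][n:2][c:7](C#N)[c:9]1C#N`. Which groups sit on the reacting atoms? On the alkyne side, C9 and C7 each carry a cyano group, and that partner is the same in both reactions. On the azide side, N2 carries no group, while N4 carries the group that varies. The change therefore sits directly on a reacting atom. In one member, N4 bears an ethyl group. In the other, it bears a 3-methoxyphenyl group, with the methoxy group at the meta position of the ring. Two bonds form, N4-C9 and N2-C7. Each product is a five-membered ring.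

What would you guess from these structures alone? The forecaster reasoned that the two cyano groups would hold the empty orbital of the alkyne very low. It expected the azide with the higher filled orbital to react faster. The forecaster thought that the 3-methoxyphenyl ring would conjugate with the azide and lift that filled orbital above the one in the ethyl azide. Bending N4 toward C9 should cost some of that conjugation, and this price should narrow the advantage. The forecaster concluded that the 3-methoxyphenyl member would have the lower barrier, and it guessed a gap between the two as well.

Unless the sentence names something else, read every energy as electronic energy at ωB97M-V/def2-TZVP on geometries from B3LYP-D3(BJ)/def2-SVP in the gas phase and every barrier as measured from the separated molecules. The blind forecast that the 3-methoxyphenyl member would have the lower barrier does not hold: the barrier in electronic energy above the separated molecules at ωB97M-V/def2-TZVP//B3LYP-D3(BJ)/def2-SVP in the gas phase for the ethyl member, 13.2 kcal/mol, is lower than that for the 3-methoxyphenyl member, 15.2 kcal/mol. On the size of the gap, the blind forecast of 1.5 kcal/mol for the gap by which the 3-methoxyphenyl member would lie below the other, both barriers taken in electronic energy above the separated molecules at ωB97M-V/def2-TZVP//B3LYP-D3(BJ)/def2-SVP in the gas phase, came out 3.5 kcal/mol too large. In the calculation, the barrier in electronic energy above the separated molecules at ωB97M-V/def2-TZVP//B3LYP-D3(BJ)/def2-SVP in the gas phase of the 3-methoxyphenyl member lies 2.0 kcal/mol above that of the ethyl member.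

Now go to each transition state. By bond order is meant the Wiberg bond order in the IAO basis, by charge the IAO charge, at B3LYP-D3(BJ)/def2-SVP. The transition state is early in both members. Which bonds should you ask about? Take N4-C9, on the atom that carries the varied group, and then N2-C7, with the charges on the reacting atoms alongside. The two members are about the same in the share of its change in bond order that N4-C9 has made, the share of its change in bond order that N2-C7 has made, the charge on N4, the charge on N2, the charge on C9 and the charge on C7, all at the transition state. How evenly do the two bonds change? At the transition state of the 3-methoxyphenyl member, N4-C9 and N2-C7 are about equally far along.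

Where does each step end? The reaction energy in electronic energy between the separate, relaxed molecules of the two sides at ωB97M-V/def2-TZVP//B3LYP-D3(BJ)/def2-SVP in the gas phase for the ethyl member, -77.2 kcal/mol, is lower than that for the 3-methoxyphenyl member, -71.9 kcal/mol. And what do the barriers look like with the method used for the geometries? The barrier in electronic energy above the separated molecules at B3LYP-D3(BJ)/def2-SVP in the gas phase for the 3-methoxyphenyl member, 11.0 kcal/mol, is higher than that for the ethyl member, 9.6 kcal/mol.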